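`C[CH:12]1OC(=O)[C:11](N)=[CH:8][C:6]1=[O:1]>>C[CH:12]1OC(=O)[C:11]1(N)[CH:8]=[C:6]=[O:1]` is the first reaction, a rearrangement inside one molecule. In it C12-C11 forms and C12-C6 breaks. `C/[N:5]=[N:9]\O.N[CH:3]=[O:2]>>C[N:5]1[O:2][C@@H:3](N)[N:9]1O` is the second reaction, an addition of two molecules to each other. In it N9-C3 forms and N5-O2 forms. Every bond drawn between the atoms of the two partners is still there in the product, two of them with a changed order.

The first reaction deserves a closer reading of its drawing. Its reactant is a six-membered ring that holds one oxygen atom. Going round from C12, which bears a methyl group and a hydrogen, one meets the ring oxygen, the carbonyl carbon of the lactone, C11 with its amino group, C8 with its hydrogen, and C6, the ketone carbon, whose oxygen is O1 and which is bonded in turn to C12. The ring thus carries a lactone, a ketone and, between the two, a carbon-carbon double bond from C11 to C8. In the rearrangement C12 leaves the ketone carbon and attaches to the carbon that bears the amino group. In the same step C11-C8 drops to a single bond and C6-C8 rises to a double bond. O1 is drawn doubly bonded to C6 on both sides of the arrow. The product, `C[CH:12]1OC(=O)[C:11]1(N)[CH:8]=[C:6]=[O:1]`, is a four-membered lactone ring made of C12, the ring oxygen, the lactone carbonyl carbon and C11. C11 now has four single bonds: to C12, to the carbonyl carbon, to the amino nitrogen and to C8. The atoms C8, C6 and O1 stand outside the ring as a ketene chain, a group that the reactant does not have. At the saddle point four of the five labelled atoms form a ring, and C6-O1, a bond that changes only in its computed order, lies outside it.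

The second reaction starts from two small open-chain molecules. `C/[N:5]=[N:9]\O` has a nitrogen-nitrogen double bond, with a methyl group on N5 and a hydroxyl group on N9. `N[CH:3]=[O:2]` is formamide: C3 bears an amino group and a hydrogen and is doubly bonded to O2. The two double bonds add across each other. N9-C3 forms and N5-O2 forms, C3-O2 drops to a single bond, and N9-N5 drops to a single bond. The product, `C[N:5]1[O:2][C@@H:3](N)[N:9]1O`, is a ring of N5, O2, C3 and N9, with the methyl group on N5, the hydroxyl group on N9 and the amino group on C3, which is drawn as a stereocentre. All bonds of this product are single. At the saddle point the reacting atoms form a ring of four atoms.

Read off the drawings, the two cases have several things in common. Each ends with a four-membered ring that was absent at the start. In each, the carbon that bears the amino group receives a new bond. Each starts with a carbonyl group among its changing atoms. They part in much else. The rearrangement trades a six-membered ring for a four-membered one, gives up one carbon-carbon bond for another, and leaves a cumulated chain of double bonds. The addition begins with no ring at all, joins carbon to nitrogen and nitrogen to oxygen, and uses up both of its double bonds. The elements, the substituents and the size of the molecules differ besides.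

Counting the molecules on the left of each arrow, two molecules go into the second reaction, one into the first reaction; in neither is a hydrogen among the atoms whose bonds form or break.

The first reaction's barriers are counted from the minimum at the reactant end of the path, the second's from the separated molecules; all stand at ωB97M-V/def2-TZVP on geometries from B3LYP-D3(BJ)/def2-SVP in the gas phase. Zero-point and thermal terms come from a frequency calculation at B3LYP-D3(BJ)/def2-SVP, at 298.15 K. The barrier of the first reaction, kind by kind, in kcal/mol: 75.6 (electronic energy), 72.7 (with zero-point energy), 72.9 (enthalpy), 73.0 (free energy, harmonic, 1 atm), 72.7 (free energy, low modes after Grimme, 1 M). From electronic energy to free energy, the second reaction's barrier in kcal/mol reads 74.6 (electronic energy), 75.6 (zero-point energy added), 74.6 (enthalpy), 88.1 (free energy, harmonic, 1 atm), 86.2 (free energy, low modes after Grimme, 1 M). From 1 atm to 1 M: the second reaction's free-energy barrier, in which two molecules become one saddle point, falls by 1.9 kcal/mol at 298.15 K (RT ln 24.46); the first reaction's, in which one species goes in, stays as it is. What is left of the last step once the standard state is set aside, -0.3 in the first reaction and 0.0 kcal/mol in the second, is the low modes' treatment after Grimme.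

For the ring contraction and the addition set side by side, the two barriers, within 1.0 kcal/mol of each other in electronic energy, lie 13.5 kcal/mol apart in free energy (low modes after Grimme, 1 M), the second reaction's the higher. Next, for the lactone and for the formamide pair, zero-point energy shifts the first reaction's barrier by -2.9 and the second reaction's by +1.0 kcal/mol; 3.9 kcal/mol lies between the two steps, and the lower one is the first reaction's. One molecule enters on one side and two on the other: from enthalpy to free energy (harmonic, 1 atm) the second reaction's barrier shifts by +13.5 and the first reaction's by +0.1 kcal/mol; 13.4 kcal/mol lies between the two steps, and the higher one is the second reaction's. The lactone is still one structure at its saddle point; the first reaction's step from enthalpy to free energy (harmonic, 1 atm), +0.1 kcal/mol, by its parts: 0.0 from translation, 0.0 from rotation, +0.1 kcal/mol from vibrations. Formamide and its partner, separate at the start, are one structure at their saddle point; of the second reaction's step of +13.5 kcal/mol from enthalpy to free energy (harmonic, 1 atm), translation gives +10.6, rotation +5.3, the vibrations -2.4 kcal/mol. Of the two steps from enthalpy to free energy, the motion of whole molecules (translation and rotation) gives +15.9 in the second reaction and 0.0 kcal/mol in the first reaction: in the second reaction the vibrations give back a part of what the lost motion costs. The step from enthalpy to free energy is the higher for the reaction from two molecules, as in 100 of 100 pairs of this kind. Where two molecules must meet, the saddle point has less freedom of motion than the separate molecules; the entropy lost, times the temperature, adds to the free-energy barrier.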